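`CCC(=O)[C:4]1=[CH:2][CH:3]=[CH:6][S:8][C:7]1(C)C`

Two methyl groups sit on C7, and next to it C4 carries a ketone side chain, a carbonyl that also bears an ethyl group: `CCC(=O)[C:4]1=[CH:2][CH:3]=[CH:6][S:8][C:7]1(C)C>>CCC(=O)[C:4](/[CH:2]=[CH:3]\[CH:6]=[S:8])=[C:7](C)C`. The step drawn here, read from left to right, is a six-electron ring opening of a 2H-thiopyran, in which the bond from sulfur to the saturated ring carbon breaks, to an open-chain thiocarbonyl compound with a cis middle double bond.

The left-hand molecule is a ring of six atoms, five carbons and one sulfur. Going round it, S8 is bonded to C7 and C6, C6 to C3, C3 to C2, C2 to C4, and C4 to C7, with double bonds drawn at C4-C2 and C3-C6. C7 bears no hydrogen, while C2, C3 and C6 bear one each. The right-hand molecule is an open chain with a sulfur end. One bond breaks, S8-C7. No pair of atoms that is apart on the left is bonded on the right. S8-C6 rises to a double bond, the thiocarbonyl group at the chain end. C7-C4 rises to a double bond, and C2-C3 rises to a double bond, the cis one of the chain. C4-C2 drops to a single bond, and C3-C6 drops to a single bond. On the product side, C4 is an alkene carbon holding the ketone carbonyl and C2, and its partner C7 holds the two methyl groups.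

All energies are electronic energies in the gas phase; reaction energies are differences between the reactant and the product, each at its lowest located minimum; one set of geometries, optimised at B3LYP-D3(BJ)/def2-SVP, serves both levels. For this step the calculation gives a reaction energy of 20.4 kcal/mol at M06-2X/def2-TZVP and of 21.3 kcal/mol at ωB97M-V/def2-TZVP; that is a shift of +0.9 kcal/mol. Within the class, over 290 counted steps, the median shift is +1.4 kcal/mol, with eight of ten between +0.8 kcal/mol and +1.7 kcal/mol; this step is among those counted and lies inside that span. Given a further step of the class, the class's rule gives that step's reaction energy at ωB97M-V/def2-TZVP as the one at M06-2X/def2-TZVP plus 1.4 kcal/mol, allowing 0.6 kcal/mol (how far that span reaches from its median); such a margin covers the move from one level to the other and says nothing of the error left at the second. This step by the rule: 20.4 kcal/mol plus 1.4 kcal/mol comes to 21.8 kcal/mol; the value computed at ωB97M-V/def2-TZVP is 21.3 kcal/mol; the difference, 0.5 kcal/mol, is inside the margin.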